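Begin with what the forecaster had in view. It could see the structures, the bonds that change, the level of theory, the medium and what was asked, and it could see no number from the calculation. Here is the step as it was given: `CC(=O)O[C:2](/[CH:7]=[CH:1]/CCC[CH:4]=[CH2:5])=[CH2:8]>>CC(=O)O[C:2]1=[CH:7][C@H:1]2CCC[C@@H:4]2[CH2:5][CH2:8]1`. As drawn, from left to right, this step is an intramolecular Diels-Alder reaction.

What can you read off the drawing? C8, C2, C7 and C1 make up a diene, and the ester oxygen stands on C2. A chain of three methylene groups links C1 to C4, and C4 and C5 are the two carbons of a terminal alkene. Two bonds form, C1-C4 and C8-C5. C7-C2 rises to a double bond, while C1-C7, C2-C8 and C4-C5 each drop to a single bond. The product has a five-membered ring fused to a six-membered ring. The path in front of you is the one with a trans ring fusion.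

What would you write down for the barrier? The forecaster reasoned that the ester oxygen would be a mild donor into the diene. It expected no help from the alkene, which carries no activating group, so the electronic push should be weak. Does it help that both partners sit in one molecule? The forecaster judged that this would lower the barrier only modestly. It also thought that a trans fusion would make the tether span the forming ring awkwardly, and that this would cost something extra.

And the two new bonds? The forecaster reasoned that the short tether would hold C1 and C4 near each other already in the reactant. It expected C1-C4 to be the shorter of the two at the saddle point, and C8-C5, at the free end of the diene, should stay the longer.

How far along should that saddle point lie? The forecaster concluded that both distances would still sit well above a finished single bond. It expected the diene to be only partly flattened toward its new double bond, and it pictured a central transition state.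

Now to the calculation, and first a convention: unless something else is named, an energy here is an electronic energy at ωB97M-V/def2-TZVP on geometries from B3LYP-D3(BJ)/def2-SVP in the gas phase, and a barrier is counted from the reactant at its lowest located minimum. How high is the climb? The calculation gives a 25.9 kcal/mol barrier in electronic energy above the reactant at its lowest located minimum at ωB97M-V/def2-TZVP//B3LYP-D3(BJ)/def2-SVP in the gas phase. The blind forecast of 27.0 kcal/mol for the barrier in electronic energy above the reactant at its lowest located minimum at ωB97M-V/def2-TZVP//B3LYP-D3(BJ)/def2-SVP in the gas phase was 1.1 kcal/mol too high, which counts as a hit. For the step as a whole, the computed figure is a reaction energy of -38.0 kcal/mol in electronic energy between the separate, relaxed molecules of the two sides at ωB97M-V/def2-TZVP//B3LYP-D3(BJ)/def2-SVP in the gas phase.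

Turn to the geometry of the saddle point. The optimised structure has a C1-C4 distance of 2.22 Å at the transition state. The forecast of 2.20 Å for C1-C4 was 0.02 Å too short, which counts as a hit. The other new bond comes out with a C8-C5 distance of 2.24 Å. The forecast of 2.33 Å for C8-C5 was 0.09 Å too long, which counts as a hit. For scale, the finished bonds stand at a C1-C4 distance of 1.53 Å at the product end of the path and a C8-C5 distance of 1.54 Å.

How far have the bonds come in electronic terms? Here charges are IAO charges and bond orders are Wiberg bond orders in the IAO basis, at B3LYP-D3(BJ)/def2-SVP. The saddle point carries a C1-C4 bond order of 0.35 at the transition state and a C8-C5 bond order of 0.38. Within the diene unit you find a C1-C7 bond order of 1.48, a C2-C8 bond order of 1.48 and a C7-C2 bond order of 1.35, and the alkene partner has a C4-C5 bond order of 1.52. On average the two forming bonds stand at 37% of their change in bond order. The path has a single stage. So where on the path does the saddle point stand? The blind forecast that the transition state would be central does not hold: the saddle point is early.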